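`C[C:1](=[O:3])[N-:8][N+:4]#[C:5]c1ccccc1Cl`

Start with the bonds, class: you have to make one new bond, C5-O3, and the drawing asks you to break none. Here is the reaction as drawn, with the reacting atoms labelled: `C[C:1](=[O:3])[N-:8][N+:4]#[C:5]c1ccccc1Cl>>C[c:1]1[o:3][c:5](-c2ccccc2Cl)[n:4][n:8]1`. As drawn, from left to right, this step is a ring closure of an N-acyl nitrile imine to a 1,3,4-oxadiazole.

Read the left side with me. C1 carries a methyl group and a double bond to O3, and it is also joined to N8. N8 carries the negative charge and is joined to N4. N4 carries the positive charge and a triple bond to C5. C5 carries the chlorophenyl group. The chain therefore runs O3, C1, N8, N4, C5, and its two ends, O3 and C5, are the atoms that have to meet.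

Now the right side. The ring of the product has five atoms. Going round it, you meet C1, O3, C5, N4 and N8. The methyl group stays on C1 and the chlorophenyl group stays on C5. No formal charge is drawn on this side, and both sides hold the same atoms. Look also at the bonds of the old chain: C5-N4 is drawn triple on the left, C1-O3 double and N8-C1 single, and on the right each of them stands in the ring.

You will want energies and bond orders now, so here are the conventions. The level is B3LYP-D3(BJ)/def2-SVP in the gas phase and the energies are given in electronic energy, unless something else is named; a barrier is counted from the minimum at the reactant end of the path. By bond order is meant the Wiberg bond order in the IAO basis, by charge the IAO charge.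

Let us walk along the path. The path runs in one stage. Keep your eye on C5-O3: at 25% of the stretch of the path in which the bonds change the electronic energy at B3LYP-D3(BJ)/def2-SVP in the gas phase is 6.4 kcal/mol above the minimum at the reactant end of the path, with C5-O3 at 2.35 Å (bond order 0.19).

Where does the transition state lie? The transition state lies at 30% of the stretch of the path in which the bonds change.

How high is the barrier? The calculation finds a barrier of 6.5 kcal/mol in electronic energy above the minimum at the reactant end of the path at B3LYP-D3(BJ)/def2-SVP in the gas phase. Beside it stands a barrier of 4.8 kcal/mol in electronic energy above the minimum at the reactant end of the path at ωB97M-V/def2-TZVP//B3LYP-D3(BJ)/def2-SVP in the gas phase.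

How far has the bond change come at the transition state? Judged by how far the bond change has come at the transition state, 17% (under 40% early, over 60% late), the transition state is early; the per cent of the stretch says where it lies on the way, which is another measure.

Where does C5-O3 reach half of its change? C5-O3 reaches half of its change at 63% of the stretch of the path in which the bonds change.

Go on along the path and look at C5-O3 once again: at 74% of the stretch of the path in which the bonds change the electronic energy at B3LYP-D3(BJ)/def2-SVP in the gas phase is 4.3 kcal/mol below the minimum at the reactant end of the path, with C5-O3 at 1.77 Å (bond order 0.70). At 74% of that stretch the path is not yet at its end: the energy there lies 24.7 kcal/mol above the minimum at the product end of the path. For the step as a whole, the calculation gives a reaction energy of -29.0 kcal/mol in electronic energy between the minima at the two ends of the path at B3LYP-D3(BJ)/def2-SVP in the gas phase. On the same geometries the more reliable ωB97M-V/def2-TZVP gives this step a reaction energy of -38.0 kcal/mol.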